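Start with the bonds that have to be made and broken in `C/[N:6]=[CH:7]/[O:4][c:8]1ccc(-c2ccc(C#N)cc2)cn1>>C[N:6]([CH:7]=[O:4])[c:8]1ccc(-c2ccc(C#N)cc2)cn1`. C8-N6 forms and C8-O4 breaks. Look at the atoms between them: C7-N6 drops to a single bond and O4-C7 rises to a double bond. The ring holding C8 moves from oxygen to nitrogen, and the methyl group stays on N6.

As drawn, from left to right, this step is a Chapman rearrangement.

How high is the saddle point between these two structures? And which of its several correct numbers do you call the barrier? You need a convention before you can answer. Here the level is ωB97M-V/def2-TZVP//B3LYP-D3(BJ)/def2-SVP in the gas phase, energies are told in electronic energy and a barrier is measured from the reactant at its lowest located minimum, save where something else is named. On that footing, the saddle point carries a 38.4 kcal/mol barrier in electronic energy above the reactant at its lowest located minimum at ωB97M-V/def2-TZVP//B3LYP-D3(BJ)/def2-SVP in the gas phase.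

Now go from one kind of energy to the next. Bring in zero-point energy and you have a 37.0 kcal/mol barrier in electronic energy with zero-point energy above the reactant at its lowest located minimum at ωB97M-V/def2-TZVP//B3LYP-D3(BJ)/def2-SVP in the gas phase. What does enthalpy give you? The calculation has a 36.9 kcal/mol barrier in enthalpy above the reactant at its lowest located minimum at ωB97M-V/def2-TZVP//B3LYP-D3(BJ)/def2-SVP in the gas phase. With free energy, you read a 37.4 kcal/mol barrier in free energy (harmonic, 1 atm) above the reactant at its lowest located minimum at ωB97M-V/def2-TZVP//B3LYP-D3(BJ)/def2-SVP in the gas phase.

What about the soft vibrations? The treatment after Grimme gives each vibration an entropy between that of a harmonic oscillator and that of a free rotor, and the softer the vibration, the closer to the rotor, while zero-point energy and enthalpy stay harmonic. With that treatment you arrive at a 37.2 kcal/mol barrier in free energy (low modes after Grimme, 1 atm) above the reactant at its lowest located minimum at ωB97M-V/def2-TZVP//B3LYP-D3(BJ)/def2-SVP in the gas phase.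

The standard state is the final switch. For the harmonic treatment you now have a 37.4 kcal/mol barrier in free energy (harmonic, 1 M) above the reactant at its lowest located minimum at ωB97M-V/def2-TZVP//B3LYP-D3(BJ)/def2-SVP in the gas phase. For the treatment after Grimme you have a 37.2 kcal/mol barrier in free energy (low modes after Grimme, 1 M) above the reactant at its lowest located minimum at ωB97M-V/def2-TZVP//B3LYP-D3(BJ)/def2-SVP in the gas phase.

From where do you count? The minimum at the reactant end of the path is a starting point of its own. Counted from it, the step has a 38.9 kcal/mol barrier in electronic energy above the minimum at the reactant end of the path at ωB97M-V/def2-TZVP//B3LYP-D3(BJ)/def2-SVP in the gas phase.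

And where does the step lead?

The step shows a -21.2 kcal/mol reaction energy in electronic energy between the minima at the two ends of the path at ωB97M-V/def2-TZVP//B3LYP-D3(BJ)/def2-SVP in the gas phase. It also shows a -25.2 kcal/mol reaction energy in electronic energy between the minima at the two ends of the path at B3LYP-D3(BJ)/def2-SVP in the gas phase.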